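We start with what the drawing gives us, `C/[N+:7]([CH2-:3])=[CH:1]\c1ccccc1.C[C:4]#[C:5]Br>>C[N:7]1[CH2:3][C:5](Br)=[C:4](C)[C@@H:1]1c1ccccc1`, the phenyl member of our pair. C1 carries the phenyl ring and one hydrogen, C3 is a bare methylene end, and both are joined to N7, which bears a methyl group. On the alkyne, C4 carries a methyl group and C5 carries bromine. We have two bonds to form, C1-C4 and C3-C5. The product is a ring of five atoms.

The other member is `[CH2-:3]/[N+:7](C)=[CH:1]/[c:9]1ccc([N+](=O)[O-])cc1`, with a nitro group at the para position of that ring. The ring sits directly on C1, an atom that forms a new bond, and the nitro group stands across the ring from that attachment. Everything else on the board stays as it was.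

What might that one group do? The forecaster reasoned that the nitro group would draw electron density out of the ylide through the ring. It reasoned that this would lower the filled frontier orbital of the ylide and weaken its overlap with the empty orbital of the alkyne. It also thought that the ylide would start out more stabilised and have more conjugation to give up on the way to a tetrahedral C1. The forecaster concluded that the phenyl member should have the lower barrier and put a figure on the gap.

For the energies, what follows is electronic energy at ωB97M-V/def2-TZVP on geometries from B3LYP-D3(BJ)/def2-SVP in the gas phase, with each barrier counted from the separated molecules, wherever nothing else is named. The blind forecast that the phenyl member would have the lower barrier holds: the barrier in electronic energy above the separated molecules at ωB97M-V/def2-TZVP//B3LYP-D3(BJ)/def2-SVP in the gas phase for the 4-nitrophenyl member, 0.8 kcal/mol, is higher than that for the phenyl member, -0.7 kcal/mol. On the size of the gap, the blind forecast of 2.0 kcal/mol for the gap by which the phenyl member would lie below the other, both barriers taken in electronic energy above the separated molecules at ωB97M-V/def2-TZVP//B3LYP-D3(BJ)/def2-SVP in the gas phase, came out 0.5 kcal/mol too large, which counts as a hit. Member against member, the barrier in electronic energy above the separated molecules at ωB97M-V/def2-TZVP//B3LYP-D3(BJ)/def2-SVP in the gas phase of the 4-nitrophenyl member lies 1.5 kcal/mol above that of the phenyl member.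

Where does the step end? The reaction energy in electronic energy between the separate, relaxed molecules of the two sides at ωB97M-V/def2-TZVP//B3LYP-D3(BJ)/def2-SVP in the gas phase for the phenyl member, -96.3 kcal/mol, is lower than that for the 4-nitrophenyl member, -93.7 kcal/mol.

Now let us look at each transition state. The bond orders are of Wiberg's kind, in the IAO basis and the charges are IAO charges, at B3LYP-D3(BJ)/def2-SVP. The transition state is early in both members. We take the new bonds one at a time, C1-C4 at the atom with the ring, then C3-C5 at the methylene end, and we read the charges on the reacting atoms alongside them. The two members are about the same in the share of its change in bond order that C1-C4 has made, the share of its change in bond order that C3-C5 has made, the charge on C1, the charge on C4 and the charge on C5, all at the transition state. The atom we have still to read is C3, and here the charge on C3 at the transition state of the phenyl member, -0.27 e, is more negative than that at the transition state of the 4-nitrophenyl member, -0.23 e.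

Does the charge on C3 go along with the barrier in this pair?

In this pair the lower barrier in electronic energy above the separated molecules at ωB97M-V/def2-TZVP//B3LYP-D3(BJ)/def2-SVP in the gas phase goes with the more negative charge on C3 at the transition state.

For the method that built the geometries, the barrier in electronic energy above the separated molecules at B3LYP-D3(BJ)/def2-SVP in the gas phase for the 4-nitrophenyl member, -1.8 kcal/mol, is higher than that for the phenyl member, -3.2 kcal/mol.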